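Watch one bond form and one bond break: `[Pd+:2](<-[P:4](C(C)(C)C)(C(C)(C)C)C(C)(C)C)(<-[OH:6][B-:5](O)([c:3]1cccs1)O)[c:1]1c(C)nn(c1C(=O)NCc1ccc(C(C)(C)C)cc1)-c1ccccc1>>[Pd:2](<-[P:4](C(C)(C)C)(C(C)(C)C)C(C)(C)C)(<-[OH:6][B:5](O)O)([c:3]1cccs1)[c:1]1c(C)nn(c1C(NCc1ccc(cc1)C(C)(C)C)=O)-c1ccccc1`. C3 leaves B5 for Pd2. The step is the transmetalation of an aryl boronate to palladium. What sits on palladium? You find carbon C1 of the pyrazole ring, oxygen O6 of the boronate and P4, and P4 belongs to tri-tert-butylphosphine. Both geometries and energies were obtained with a neural network potential, OrbMol v2. What sits on boron? You find O6, two further hydroxyl groups and the thienyl carbon C3. The drawing leaves it out, but C3 bridges B5 and Pd2 from the start. Only this step of the coupling was computed, starting from the bound boronate.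

The forecaster read a cationic, T-shaped palladium whose fourth site was weakly filled by the ipso carbon of the thienyl ring, with a ring through Pd2, O6, B5 and C3 already in place and no ligand needing to leave. It judged the ipso carbon nucleophilic and the tetrahedral boronate a good donor, and it therefore looked for a small barrier, paid for mainly by ring strain, some crowding from the tert-butyl groups and a mild penalty for placing C3 opposite P4. It pictured the saddle point as early to central, with the forming bond still a little longer than a finished one and the breaking bond clearly stretched. That mutual opposition of C3 and P4, it reasoned, would keep the new bond from becoming very short. It took the product to be a neutral diorganopalladium with boric acid loosely held through O6. With charge separation gone in the gas phase and a real metal-carbon bond made, it called the step clearly downhill, tempered by the weak oxygen contact opposite C1.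

How much does the climb cost? The measure is gas-phase electronic energy, from the starting form. The step takes a climb of 5.5 kcal/mol to the saddle point. A single initial conformer stands behind the barrier. The guess of 7.0 kcal/mol for the barrier ended up 1.5 kcal/mol too high. And where does the step end? The second minimum sits 9.1 kcal/mol below the first. For the end minus the start the guess was -14.0 kcal/mol, 4.9 kcal/mol too low. From there you face a return barrier of 14.6 kcal/mol. The potential mimics ωB97M-V in def2-TZVPD.

Now follow the two bonds that take part. Pd2-C3 is 2.31 Å in the starting form, 2.15 Å at the top of the barrier and 2.02 Å in the final form. The forecast of 2.21 Å for the forming bond at the saddle point ended up 0.06 Å too long. C3-B5 passes from 1.67 Å in the starting form to 1.91 Å at the top of the barrier. On the breaking bond at the saddle point the forecaster named 1.88 Å, which is 0.03 Å too short. What does the bridge look like? In the starting form the angle Pd2-C3-B5 is 85°, at the top of the barrier 81°. In the starting form Pd2-O6 is 2.15 Å, at the top of the barrier 2.17 Å. And how are the ligands arranged? Around Pd2, C3 faces P4 and O6 faces C1 at the top of the barrier. In the starting form the angle C1-Pd2-O6 is 167°, at the top of the barrier 164°, in the final form 160°. What about the two remaining bonds to the metal? Pd2-P4 runs from 2.37 Å through 2.40 Å at the top of the barrier to 2.48 Å. Pd2-C1 stays at 1.96 Å throughout.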